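`C1[CH:9]=[CH:6][CH:4]=[CH:8]1.O=C/[CH:1]=[CH:2]/c1ccco1`

Two carbon-carbon bonds have to be made in this step, C9-C1 and C8-C2. Nothing in the drawn structures has to be broken outright. The partners are the cyclic diene `C1=CCC=C1`, written with labels as `C1[CH:9]=[CH:6][CH:4]=[CH:8]1`, and the unsaturated aldehyde `O=C/C=C/c1ccco1`, written with labels as `O=C/[CH:1]=[CH:2]/c1ccco1`. In the aldehyde, C1 carries the formyl group and C2 carries the furyl ring. In the diene, C9 and C8 are the two ends of the conjugated unit, and both are joined to the ring's methylene carbon.

The remaining changes can be read from the product `O=C[C@@H:1]1[C@@H:9]2C[C@@H:8]([CH:4]=[CH:6]2)[C@H:2]1c1ccco1`. C9-C6 drops to a single bond, C4-C8 drops to a single bond, and C1-C2 drops to a single bond. C6-C4 rises to a double bond. The methylene carbon becomes a bridge between C9 and C8, and the product is a bicyclic aldehyde. At the saddle point the reacting atoms C1, C2, C8, C4, C6 and C9 form a ring of six atoms. The approach treated in this case is the exo one, with the formyl group s-cis to the C1-C2 double bond.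

The saddle point and the minima on both sides were optimised at B3LYP-D3(BJ)/def2-SVP. Every other level discussed below enters as a single point on those geometries. What this case can show is limited to these levels and this one saddle point. How high is the barrier at the level of the geometry? What does each of the other levels give for it, and for the reaction energy?

A convention is needed at this point: what follows is electronic energy at B3LYP-D3(BJ)/def2-SVP in the gas phase wherever nothing else is named, with each barrier counted from the separated molecules. According to the calculation, the barrier in electronic energy above the separated molecules in the gas phase, always with the saddle point and the minima on both sides as optimised at B3LYP-D3(BJ)/def2-SVP, comes to 9.9 kcal/mol at B3LYP-D3(BJ)/def2-SVP, 12.4 kcal/mol at M06-2X/6-311+G(d,p), 15.0 kcal/mol at M06-2X/def2-TZVP, 6.7 kcal/mol at PBE0-D3(BJ)/def2-SVP and 15.4 kcal/mol at ωB97X-D/6-311+G(d,p).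

The reaction energies are a separate matter. The geometry's own level yields a -19.0 kcal/mol reaction energy in electronic energy between the separate, relaxed molecules of the two sides at B3LYP-D3(BJ)/def2-SVP in the gas phase. The single points begin with a -29.3 kcal/mol reaction energy in electronic energy between the separate, relaxed molecules of the two sides at PBE0-D3(BJ)/def2-SVP//B3LYP-D3(BJ)/def2-SVP in the gas phase. Next comes a -22.8 kcal/mol reaction energy in electronic energy between the separate, relaxed molecules of the two sides at M06-2X/6-311+G(d,p)//B3LYP-D3(BJ)/def2-SVP in the gas phase. Then there is a -19.8 kcal/mol reaction energy in electronic energy between the separate, relaxed molecules of the two sides at M06-2X/def2-TZVP//B3LYP-D3(BJ)/def2-SVP in the gas phase. The list closes with a -23.1 kcal/mol reaction energy in electronic energy between the separate, relaxed molecules of the two sides at ωB97X-D/6-311+G(d,p)//B3LYP-D3(BJ)/def2-SVP in the gas phase.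

The shifts against the geometry's own level remain, taken in the same sequence. Going from B3LYP-D3(BJ)/def2-SVP to PBE0-D3(BJ)/def2-SVP//B3LYP-D3(BJ)/def2-SVP, in electronic energy in the gas phase, lowers the barrier, counted from the separated molecules, by 3.2 kcal/mol. Going from B3LYP-D3(BJ)/def2-SVP to M06-2X/6-311+G(d,p)//B3LYP-D3(BJ)/def2-SVP, in electronic energy in the gas phase, raises the barrier, counted from the separated molecules, by 2.5 kcal/mol. Going from B3LYP-D3(BJ)/def2-SVP to M06-2X/def2-TZVP//B3LYP-D3(BJ)/def2-SVP, in electronic energy in the gas phase, raises the barrier, counted from the separated molecules, by 5.1 kcal/mol. Going from B3LYP-D3(BJ)/def2-SVP to ωB97X-D/6-311+G(d,p)//B3LYP-D3(BJ)/def2-SVP, in electronic energy in the gas phase, raises the barrier, counted from the separated molecules, by 5.5 kcal/mol.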